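Exam question: which numbers can be quoted as the barrier of the step `O(c1nn2c(-c3noc(c3)C)nn[c:7]([O-:4])c2c1C(C)(C)C)Cc1ncnn1C.[CH3:9][Cl:1]>>n1c(n(C)nc1)COc1c(C(C)(C)C)c2[c:7]([O:4][CH3:9])nnc(n2n1)-c1cc(C)on1.[Cl-:1]`, and what does each of them count?

In the drawing O4 carries the formal negative charge and sits on C7, a ring carbon with a ring nitrogen on one side and a ring-fusion carbon on the other. The carbon next to that fusion atom bears the tert-butyl group. C9 is the methyl carbon of the chloromethane, and it bears nothing but Cl1 and its three hydrogens. In the product O4 carries C9 as a methoxy group and Cl1 stands alone as chloride. O4-C9 forms and C9-Cl1 breaks.

What happens here is a displacement of halide from an alkyl halide by an aryloxide.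

How high does the saddle point of this step lie? In which kind of energy is that height given? From which reference is it counted?

For the answer, gas-phase electronic energy is meant, counted from the separate molecules, where nothing else is named. The source of both energies and geometries is OrbMol v2, which is a neural network potential. The step has a barrier of 12.6 kcal/mol in electronic energy above the separate molecules. The path was traced from one starting conformer.

Now the kind of energy. In the treatment of low modes after Grimme, each vibration's entropy lies between that of a harmonic oscillator and that of a free rotor, the softer vibrations coming closer to the rotor, while zero-point energy and enthalpy stay harmonic. In free energy (low modes after Grimme, at 298 K and 1 atm), the barrier counted from the isolated molecules is 11.9 kcal/mol above its value in electronic energy. The step then has a barrier of 24.5 kcal/mol in free energy above the separate molecules.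

Which other reference is there? The substrate and the chloromethane also form a bound pair, a minimum of its own on the reactant side. The saddle point then has a barrier of 21.9 kcal/mol in electronic energy above the two partners' complex. The electronic barrier is 9.3 kcal/mol higher from the complex of both partners than from the separate molecules. In free energy, the saddle point has a barrier of 23.4 kcal/mol in free energy above the complex of both partners. The potential was fitted to ωB97M-V with def2-TZVPD.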